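Exam question: follow the reaction `C/[N+:5]([O-:1])=[CH:3]/C#N.CS(=O)(=O)/[N:6]=[CH:9]/C>>CS(=O)(=O)[N:6]1[O:1][N:5](C)[C@H:3](C#N)[C@H:9]1C` along its path, from the reactant end to the product end, and say what happens to each bond that changes.

At the reactant end there are two separate molecules, and no bond joins them. In `C/[N+:5]([O-:1])=[CH:3]/C#N`, N5 carries a methyl group and a formal positive charge. It is joined to O1, which bears a formal negative charge, and by a double bond to C3. C3 holds the cyano group and one hydrogen. In `CS(=O)(=O)/[N:6]=[CH:9]/C`, N6 carries the methylsulfonyl group and is joined by a double bond to C9, which holds a methyl group and one hydrogen.

The step drawn here, read from left to right, is a 1,3-dipolar cycloaddition of a nitrone to an imine. This way round is computed here as a rival to the other one; whether partners of these two kinds take it in an experiment is not said here.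

Setting the two sides of the drawing against each other gives the changes. Two bonds form: C3-C9 joins the two carbons, and O1-N6 joins the oxygen of one molecule to the nitrogen of the other. C3-N5 drops to a single bond, and C9-N6 drops to a single bond. The formal charges on N5 and O1 are gone on the product side. The product is drawn with a ring of five atoms, in the order N6, O1, N5, C3, C9. The methyl group stays on N5, the cyano group on C3, the other methyl group on C9 and the methylsulfonyl group on N6.

Energies and bond orders come next. Unless something else is named, an energy here is an electronic energy at B3LYP-D3(BJ)/def2-SVP in the gas phase, and a barrier is counted from the complex of the two partners. The bond orders are of Wiberg's kind, in the IAO basis. The atoms to watch are C3 with C9, and O1 with N6.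

At 2% of the stretch of the path in which the bonds change the electronic energy at B3LYP-D3(BJ)/def2-SVP in the gas phase is 15.6 kcal/mol above the complex of the two partners, with C3-C9 at 2.60 Å (bond order 0.06), O1-N6 at 2.53 Å (0.04).

Where does the transition state lie? The transition state comes at 53% of the stretch of the path in which the bonds change. Judged by how far the bond changes have come at the transition state, 50% on average (under 40% early, over 60% late), the transition state is central; the per cent of the stretch says where it lies on the way, which is another measure.

How high is the transition state? The calculation gives a barrier of 33.0 kcal/mol in electronic energy above the complex of the two partners at B3LYP-D3(BJ)/def2-SVP in the gas phase. Beside it stands a barrier of 35.5 kcal/mol in electronic energy above the complex of the two partners at ωB97M-V/def2-TZVP//B3LYP-D3(BJ)/def2-SVP in the gas phase.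

Do C3-C9 and O1-N6 change together or one after the other? Along the path C3-C9 changes before O1-N6. C3-C9 reaches half of its change at 45% of the stretch of the path in which the bonds change, and O1-N6 reaches half of its change at 65% of that stretch.

Which of the two new bonds has come further at the transition state? At the transition state, C3-C9 is further along than O1-N6. The path runs in one stage.

Now read C3-C9 and O1-N6 once again. At 98% of the stretch of the path in which the bonds change the electronic energy at B3LYP-D3(BJ)/def2-SVP in the gas phase is 27.6 kcal/mol above the complex of the two partners, with C3-C9 at 1.58 Å (bond order 0.91), O1-N6 at 1.61 Å (0.81). At 98% of that stretch the path is not yet at its end: the energy there lies 2.6 kcal/mol above the minimum at the product end of the path. The calculation gives a reaction energy in electronic energy between the minima at the two ends of the path at B3LYP-D3(BJ)/def2-SVP in the gas phase that comes to 25.0 kcal/mol.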